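I begin where the forecaster began, with the drawing alone: `C(n1c(n2n(c(nc2c(C)c1=O)N1C[C@H](N)CCC1)CC#CC)=O)c1nc2ccc[c:6](c2c(n1)C)[Cl:9].c1c[c:3](ccc1F)[O-:2]>>C(Cn1n2c(=O)n(c(c(c2nc1N1C[C@@H](CCC1)N)C)=O)Cc1nc(c2[c:6]([O:2][c:3]3ccc(F)cc3)cccc2n1)C)#CC.[Cl-:9]`. In kind, the step is an attack by an anionic nucleophile at an aromatic carbon that carries a halogen. The forecaster thought C6 had only moderate activation. It reasoned that negative charge from the attack could pass through the ring-fusion carbon and reach the pyrimidine nitrogen. The forecaster expected the quinazoline to act as a remote sink for that charge. It also reasoned that the benzo ring would keep much of its aromatic character up to the transition state, with no nitro-type group on hand.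

Next comes the shape of the step. The forecaster judged a stable addition intermediate unlikely. It pictured one transition state, with chloride a good leaving group and the ring anion only modestly stabilised. It pictured oxygen addition running somewhat ahead of chloride departure.

Now the height. The forecaster assumed the neighbouring methyl group would raise the barrier a little. The bare phenoxide should be a strong nucleophile, slightly weakened by its para fluorine. The forecaster expected the anion to bind to the primary amine or to acidic carbon-hydrogen sites, and that binding would have to be partly given up to reach C6. It guessed one figure for the barrier with all of this in mind.

I read the bonds off the drawing myself. C6-O2 forms. C6-Cl9 breaks. The forecaster expected C6-Cl9 to be clearly stretched at the transition state. It expected C6-O2 to remain longer than the final ether bond.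

I turn to the calculation. One note before any energy: barriers start from the partners' complex, as gas-phase electronic energy. Both energies and geometries stem from the neural network potential OrbMol v2.

I commit to the height first. The climb comes out as a 15.2 kcal/mol barrier. The blind forecast of 22.0 kcal/mol for the barrier turned out 6.8 kcal/mol too high. For the step as a whole I note a -11.1 kcal/mol reaction energy, from one end of the path to the other, with the products together as one complex. The start is one located arrangement of the partners, in one conformer, which need not be the lowest.

Now the saddle point itself. GFN2-xTB supplied both the charges and the Wiberg bond orders. I read a C6-O2 bond order of 0.46 in the transition state and a C6-Cl9 bond order of 0.89. Beside them I put a C3-O2 bond order of 1.17. What about the two partners? The 4-fluorophenoxide has given up electron density at the transition state, and the substrate has taken up electron density at the saddle point.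

I take the lengths one bond at a time, the carbon-chlorine bond before the other. I write down C6-Cl9 measuring 1.74 Å at the path's start, and next to it C6-Cl9 measuring 1.80 Å in the transition state. The guess of 2.10 Å for C6-Cl9 was 0.30 Å too long. The carbon-oxygen bond remains. I set C6-O2 measuring 1.38 Å at the end of the path beside a C6-O2 distance of 1.81 Å in the transition state. The forecast of 1.85 Å for C6-O2 ended up 0.04 Å too long. The potential stands in for ωB97M-V with def2-TZVPD. A shift fitted to DFT on steps of this kind lowered the energy of the saddle point by three tenths of a kcal/mol.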